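The groups at the reacting atoms can be read off the reaction as drawn: `O=c1o[c:7](-c2ccccc2)[cH:5][cH:8][cH:1]1.CC(=O)[C:2]#[CH:9]>>CC(=O)[C:2]1=[CH:9][C@@H:1]2C(=O)O[C@@:7]1(c1ccccc1)[CH:5]=[CH:8]2`. The step drawn here, read from left to right, is a Diels-Alder reaction of a 2-pyrone with an alkyne. The pyrone `O=c1o[c:7](-c2ccccc2)[cH:5][cH:8][cH:1]1` is a six-membered ring of five carbons and one oxygen. Its lactone carbonyl carbon is bonded to the ring oxygen and to C1, and the ring oxygen is bonded to C7. C7 bears a phenyl group and no hydrogen, while C1 bears one hydrogen. C5 and C8 each bear one hydrogen and link the two ends of the diene: C5 is bonded to C7, and C8 is bonded to C1. Written with localised bonds, the diene has its double bonds at C5-C7 and C1-C8. The alkyne `CC(=O)[C:2]#[CH:9]` has a triple bond between C2 and C9. C2 bears an acetyl group, joined through its ketone carbonyl carbon, and C9 is the terminal carbon with one hydrogen. The drawn pairing joins C1, the ring carbon beside the lactone carbonyl, to the hydrogen-bearing C9, and joins C7, the phenyl-bearing carbon, to the acetyl-bearing C2. Two bonds form: C1-C9 and C7-C2. C5-C7 drops to a single bond, and C1-C8 drops to a single bond. C8-C5 rises to a double bond, and the triple bond C9-C2 becomes a double bond. The product `CC(=O)[C:2]1=[CH:9][C@@H:1]2C(=O)O[C@@:7]1(c1ccccc1)[CH:5]=[CH:8]2` is a bicyclic lactone. Its new all-carbon six-membered ring contains C1, C9, C2, C7, C5 and C8, and the lactone carbonyl carbon and oxygen bridge C1 and C7. Barriers from the separated molecules, in electronic energy, in the gas phase, on geometries optimised at B3LYP-D3(BJ)/def2-SVP. 11.1 kcal/mol at B3LYP-D3(BJ)/def2-SVP, 17.6 kcal/mol at ωB97M-V/def2-TZVP: this step's barrier moves by +6.5 kcal/mol between the two. Over 163 steps of the class, computed alike, that change has a median of +4.7 kcal/mol; its middle eight tenths run from +4.0 kcal/mol to +7.1 kcal/mol: this step lies inside that span. The barrier at B3LYP-D3(BJ)/def2-SVP with the class's median added came within 2.4 kcal/mol of the barrier at ωB97M-V/def2-TZVP in eight of ten or more of these steps: allow for as much on a next step of the class. For this step too the sum came within the allowance: 15.8 kcal/mol, 1.8 kcal/mol from its barrier at ωB97M-V/def2-TZVP; with nothing added the two barriers lie 6.5 kcal/mol apart; this step is itself among the 163 steps counted.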